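`C[C:8]#[CH:2].COc1ccc([S:1][OH:3])cc1`

Reading this as someone who makes molecules, I look at one spot: the group on S1. Eight groups are tried there: 4-methoxyphenyl, cyclopentyl, dimethoxymethyl, methyl, pentafluorophenyl, 3-chlorophenyl, 4-(methoxycarbonyl)phenyl and 3-methoxyphenyl.

All eight run the same reaction, drawn here for the 4-methoxyphenyl member: `C[C:8]#[CH:2].COc1ccc([S:1][OH:3])cc1>>COc1ccc([S@@:1](/[CH:2]=[CH:8]/C)=[O:3])cc1`. The alkyne `[CH:2]#[C:8]C` meets `COc1ccc([S:1][OH:3])cc1`, and the drawn product is `C/[CH:8]=[CH:2]/[S@@:1](=[O:3])c1ccc(OC)cc1`. Look at the atoms that take part. H3 starts on O3 and ends on C8, the inner alkyne carbon. C2, the end carbon that bears a hydrogen, ends up attached to S1. In the same step C8-H3 forms, C2-S1 forms and O3-H3 breaks: two bonds made, one lost. The varied group stays on S1 from start to finish, and S1 is the atom that takes up the new carbon.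

The members fall into two groups as drawn. Three put a saturated carbon on S1: cyclopentyl, methyl and dimethoxymethyl, whose carbon also carries two oxygens. Five put a benzene ring on S1. In the 4-methoxyphenyl and 4-(methoxycarbonyl)phenyl members, the ring's group stands opposite the carbon bearing sulfur. In the 3-methoxyphenyl and 3-chlorophenyl members, it stands next but one to that carbon. The pentafluorophenyl member has fluorine on all five remaining ring carbons.

How much does the group on S1 matter to the height of the climb? Unless something else is named, an energy here is an electronic energy at ωB97M-V/def2-TZVP on geometries from B3LYP-D3(BJ)/def2-SVP in the gas phase and a barrier is counted from the separated molecules. In rising order of the barrier in electronic energy above the separated molecules at ωB97M-V/def2-TZVP//B3LYP-D3(BJ)/def2-SVP in the gas phase: the 3-methoxyphenyl member, 16.5 kcal/mol, and the 4-methoxyphenyl member, 16.6 kcal/mol, and the dimethoxymethyl member, 16.8 kcal/mol, and the methyl member, 16.9 kcal/mol, and the cyclopentyl member, 17.0 kcal/mol, and the 3-chlorophenyl member, 17.1 kcal/mol, and the 4-(methoxycarbonyl)phenyl member, 17.4 kcal/mol, about the same; the pentafluorophenyl member, 20.3 kcal/mol.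

Does the reaction energy change along with that? Here is one member from each kind of group. The saturated carbons are represented by a reaction energy for the methyl member of -29.8 kcal/mol in electronic energy between the separate, relaxed molecules of the two sides at ωB97M-V/def2-TZVP//B3LYP-D3(BJ)/def2-SVP in the gas phase. The rings with a group next but one to sulfur are represented by a reaction energy for the 3-methoxyphenyl member of -28.7 kcal/mol in electronic energy between the separate, relaxed molecules of the two sides at ωB97M-V/def2-TZVP//B3LYP-D3(BJ)/def2-SVP in the gas phase. The pentafluorophenyl ring comes with a reaction energy for the pentafluorophenyl member of -24.6 kcal/mol in electronic energy between the separate, relaxed molecules of the two sides at ωB97M-V/def2-TZVP//B3LYP-D3(BJ)/def2-SVP in the gas phase.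

Now for the transition state and the charges. The charges are IAO charges and the bond orders are of Wiberg's kind, in the IAO basis, at B3LYP-D3(BJ)/def2-SVP. How far has the hydrogen travelled on its way from oxygen to carbon? One optimised structure has C8-H3 at 1.39 Å and C2-S1 at 2.38 Å and O3-H3 at 1.21 Å at the transition state of the pentafluorophenyl member. Another has C8-H3 at 1.42 Å and C2-S1 at 2.37 Å and O3-H3 at 1.18 Å at the transition state of the 3-methoxyphenyl member, and a third has C8-H3 at 1.47 Å and C2-S1 at 2.34 Å and O3-H3 at 1.15 Å at the transition state of the cyclopentyl member.

How evenly does the hydrogen pass across? At the transition state of the pentafluorophenyl member, O3-H3 and C8-H3 are about equally far along, and O3-H3 and C8-H3 are about equally far along at the transition state of the cyclopentyl member. And where on the path does each saddle point stand? The transition state of the cyclopentyl member is early, and the transition state of the dimethoxymethyl member is early. Next to those, the transition state of the pentafluorophenyl member is central, and the transition state of the methyl member is central.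

Then comes the charge on S1, the atom that carries the varied group. The saturated carbons give S1 with a charge of 0.30 e at the reactant end of the path for the cyclopentyl member, S1 with a charge of 0.30 e at the reactant end of the path for the dimethoxymethyl member and S1 with a charge of 0.33 e at the reactant end of the path for the methyl member. The methoxy and chloro rings give S1 with a charge of 0.39 e at the reactant end of the path for the 4-methoxyphenyl member, S1 with a charge of 0.40 e at the reactant end of the path for the 3-methoxyphenyl member and S1 with a charge of 0.41 e at the reactant end of the path for the 3-chlorophenyl member. The remaining two rings give S1 with a charge of 0.42 e at the reactant end of the path for the 4-(methoxycarbonyl)phenyl member and S1 with a charge of 0.41 e at the reactant end of the path for the pentafluorophenyl member. Across the series the barrier in electronic energy above the separated molecules at ωB97M-V/def2-TZVP//B3LYP-D3(BJ)/def2-SVP in the gas phase shows no usable straight-line relation with the charge on S1 at the reactant end of the path.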